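Here is the reaction as drawn, and your eyes go straight to the neighbours of the reacting atoms: `CC(C)O[C:8]1=[CH:9][C@H:5]2[CH2:1][CH2:10][C@@H:11]1[C:7](C#N)=[C:6]2C#N>>CC(C)O[c:8]1[cH:9][cH:5][c:6](C#N)[c:7](C#N)[cH:11]1.[CH2:1]=[CH2:10]`. The bonds that break are C5-C1 and C11-C10, each at a bridgehead carbon. What sits beside C11? C8 carries the isopropoxy group, C7 carries a cyano group, and both are bonded to C11. And beside C5? C6 carries the second cyano group, and C9 carries hydrogen. C1 and C10 make up the two-carbon bridge, a pair of methylene groups with no substituent.

What leaves? Break those two bonds and the bridge departs as `[CH2:1]=[CH2:10]`. C10-C1 rises to a double bond. What stays is the ring of C5, C9, C8, C11, C7 and C6, six atoms in all, and it ends as the benzene ring of `CC(C)Oc1ccc(C#N)c(C#N)c1`.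

The step drawn here, read from left to right, is a retro-Diels-Alder loss of an alkene from a bicyclooctadiene to an arene.

You have one set of structures for everything that comes: the saddle point and the minima on both sides were optimised at B3LYP-D3(BJ)/def2-SVP, and each other level is a single point on those geometries. So what does going to another level do to the barrier? Which way does each shift go, and by how much? And what becomes of the reaction energy, does its sign stay? The level is B3LYP-D3(BJ)/def2-SVP in the gas phase and the energies are given in electronic energy, unless something else is named; a barrier is counted from the reactant at its lowest located minimum.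

Take the shifts before the barriers. Start with the dispersion term. At B3LYP-D3(BJ)/def2-SVP, in electronic energy, the D3(BJ) dispersion term lowers the barrier, counted from the reactant at its lowest located minimum, by 1.6 kcal/mol. Now the basis set changes: set against B3LYP-D3(BJ)/def2-SVP, B3LYP-D3(BJ)/def2-TZVP//B3LYP-D3(BJ)/def2-SVP lowers the barrier, counted from the reactant at its lowest located minimum, by 2.7 kcal/mol, both in electronic energy in the gas phase. And with a second functional on that same basis set, set against B3LYP-D3(BJ)/def2-SVP, PBE0-D3(BJ)/def2-TZVP//B3LYP-D3(BJ)/def2-SVP raises the barrier, counted from the reactant at its lowest located minimum, by 4.1 kcal/mol, both in electronic energy in the gas phase.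

And the barrier itself, how high is it? Keeping the structures of the saddle point and of the minima on both sides as B3LYP-D3(BJ)/def2-SVP gave them, the barrier in electronic energy above the reactant at its lowest located minimum in the gas phase is 31.5 kcal/mol at B3LYP-D3(BJ)/def2-SVP, 33.1 kcal/mol at B3LYP/def2-SVP, 28.8 kcal/mol at B3LYP-D3(BJ)/def2-TZVP and 35.6 kcal/mol at PBE0-D3(BJ)/def2-TZVP.

Now the reaction energies, in the same order of levels. Start from a reaction energy of 3.8 kcal/mol in electronic energy between the separate, relaxed molecules of the two sides at B3LYP-D3(BJ)/def2-SVP in the gas phase. Beside it you have a reaction energy of -3.5 kcal/mol in electronic energy between the separate, relaxed molecules of the two sides at B3LYP/def2-SVP//B3LYP-D3(BJ)/def2-SVP in the gas phase. Next comes a reaction energy of -2.5 kcal/mol in electronic energy between the separate, relaxed molecules of the two sides at B3LYP-D3(BJ)/def2-TZVP//B3LYP-D3(BJ)/def2-SVP in the gas phase. You close with a reaction energy of 9.2 kcal/mol in electronic energy between the separate, relaxed molecules of the two sides at PBE0-D3(BJ)/def2-TZVP//B3LYP-D3(BJ)/def2-SVP in the gas phase.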